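`CC(C)[C:10]([C:3](C)=[O:1])=[C:9]=[O:7].[CH2:6]=[O:2]`

Two bonds have to be made, O1-C6 and C9-O2, and none has to be broken outright: `CC(C)[C:10]([C:3](C)=[O:1])=[C:9]=[O:7].[CH2:6]=[O:2]>>CC(C)[C:10]1=[C:3](C)[O:1][CH2:6][O:2][C:9]1=[O:7]`. As drawn, from left to right, this step is a [4+2] cycloaddition of an alpha-oxoketene with a carbonyl compound to a 1,3-dioxin-4-one.

The oxoketene `C[C:3](=[O:1])[C:10](=[C:9]=[O:7])C(C)C` has C9 double-bonded to C10 and to O7. C10 also carries an isopropyl group and an acetyl group, in which C3 is double-bonded to O1 and bears a methyl group. Neither C9 nor C10 has a hydrogen on it. The other molecule, `[CH2:6]=[O:2]`, is formaldehyde: C6 carries two hydrogens and is double-bonded to O2. The new bond O1-C6 ties the acetyl oxygen to the formaldehyde carbon, and the new bond C9-O2 ties the formaldehyde oxygen to the ketene carbon. C6-O2 drops to a single bond, and O1-C3 and C10-C9 each drop to a single bond too. C3-C10 rises to a double bond. The product `C[C:3]1=[C:10](C(C)C)[C:9](=[O:7])[O:2][CH2:6][O:1]1` has a six-membered ring, with C6 as a methylene between O1 and O2.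

The structures are the gas-phase ones throughout, and a solvent model is laid on them in single-point calculations; barriers are heights above the separated molecules; the level is B3LYP-D3(BJ)/def2-SVP throughout, and the kind of energy is electronic. In the gas phase this step's barrier is 3.2 kcal/mol; in a conductor-like polarizable continuum model of toluene it is 4.5 kcal/mol: the change of medium shifts the barrier by +1.3 kcal/mol. With 86 steps of this class counted, the shift of the barrier has +1.4 kcal/mol as its median and +0.6 kcal/mol to +1.8 kcal/mol as the span of eight in ten; this step, itself counted, lies within that span. When a further step of the class is taken up, its barrier in the gas phase plus 1.4 kcal/mol stands for the one in the conductor-like model of toluene; the margin on that is 0.8 kcal/mol, the span's greatest distance from the median; that margin is on the change of medium alone; the margin of this class is larger than half of its median shift (0.8 kcal/mol against 1.4 kcal/mol): in eight of ten counted steps the barrier shifts the same way, by +0.6 kcal/mol at one end and +1.8 kcal/mol at the other. This step's barrier by the rule is 3.2 kcal/mol plus 1.4 kcal/mol, which is 4.6 kcal/mol; in the conductor-like model of toluene the calculation finds 4.5 kcal/mol; the two lie 0.1 kcal/mol apart, inside the margin; the barrier in the gas phase, left as it is, lies 1.3 kcal/mol from the value computed in the conductor-like model of toluene.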